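`N[CH:7]([CH:1]=[O:3])[CH:2](N)[NH2:5]`

Six atoms make up the ring in which everything happens at the saddle point: O3, H5, N5, C2, C7 and C1. I read them off the starting material `N[CH:7]([CH:1]=[O:3])[CH:2](N)[NH2:5]`. The aldehyde carbon C1 carries O3 and is joined to C7, which bears an amino group. C7 is joined to C2, and C2 holds two amino groups, one of them N5 with the hydrogen H5.

The products are `[H]/[N:5]=[CH:2]\N` and `N/[CH:7]=[CH:1]/[OH:3]`, so one molecule splits into two. Going round the ring, the bookkeeping is simple. H5 leaves its nitrogen, so N5-H5 breaks. It ends up on the aldehyde oxygen, so O3-H5 forms. The carbon backbone comes apart where C2-C7 breaks. The remaining three bonds of the ring adjust to this. C2-N5 rises to a double bond, C7-C1 rises to a double bond, and C1-O3 drops to a single bond. One fragment is an amidine, the other an enol with an amino group at its end.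

As somebody who reads such results and does not produce them, I want to know two things. How high is the barrier for this fragmentation, and how much does the number move when the same structures are evaluated with another functional and another basis set?

For the energies, the level is B3LYP-D3(BJ)/def2-SVP in the gas phase and the energies are given in electronic energy, unless something else is named; a barrier is counted from the minimum at the reactant end of the path. For the climb to the saddle point the calculation gives a barrier of 22.8 kcal/mol in electronic energy above the minimum at the reactant end of the path at B3LYP-D3(BJ)/def2-SVP in the gas phase. The two fragments, still side by side at the product end, come with a reaction energy of 10.9 kcal/mol in electronic energy between the minima at the two ends of the path at B3LYP-D3(BJ)/def2-SVP in the gas phase.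

Now the second functional. The calculation gives a barrier of 31.5 kcal/mol in electronic energy above the minimum at the reactant end of the path at M06-2X/def2-TZVP//B3LYP-D3(BJ)/def2-SVP in the gas phase, and for the two ends of the path a reaction energy of 13.2 kcal/mol in electronic energy between the minima at the two ends of the path at M06-2X/def2-TZVP//B3LYP-D3(BJ)/def2-SVP in the gas phase. Set against the starting value, going from B3LYP-D3(BJ)/def2-SVP to M06-2X/def2-TZVP//B3LYP-D3(BJ)/def2-SVP, in electronic energy in the gas phase, raises the barrier, counted from the minimum at the reactant end of the path, by 8.7 kcal/mol.

Then the third functional. Here the calculation gives a barrier of 33.0 kcal/mol in electronic energy above the minimum at the reactant end of the path at ωB97M-V/def2-TZVP//B3LYP-D3(BJ)/def2-SVP in the gas phase, along with a reaction energy of 14.9 kcal/mol in electronic energy between the minima at the two ends of the path at ωB97M-V/def2-TZVP//B3LYP-D3(BJ)/def2-SVP in the gas phase. For this last change, going from B3LYP-D3(BJ)/def2-SVP to ωB97M-V/def2-TZVP//B3LYP-D3(BJ)/def2-SVP, in electronic energy in the gas phase, raises the barrier, counted from the minimum at the reactant end of the path, by 10.2 kcal/mol.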